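`F[C:4]Cl.Fc1cc(F)cc([SiH3:2])c1`

The bonds to account for are C4-Si2 and C4-H2, which form, and Si2-H2, which breaks, in `F[C:4]Cl.Fc1cc(F)cc([SiH3:2])c1>>Fc1cc(F)cc([SiH2:2][C@H:4](F)Cl)c1`. As drawn, from left to right, this step is an insertion of a singlet carbene into the Si-H bond of a hydrosilane. Partner A is `F[C:4]Cl`, which bears C4, and partner B is `Fc1cc(F)cc([SiH3:2])c1`, which bears H2 and Si2.

In partner A, C4 has two neighbours, one fluorine and one chlorine. In partner B, Si2 holds three hydrogens, H2 among them, and a ring bearing two fluorine atoms. H2 starts on silicon and ends on carbon. The product has four neighbours on C4: fluorine, chlorine, Si2 and H2. Si2 keeps its ring and its two other hydrogens.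

Three atoms take part, then. How far apart do they stand at the saddle point? The optimised structure has C4-Si2 at 2.17 Å and C4-H2 at 1.84 Å and Si2-H2 at 1.56 Å at the transition state. Partner B starts out with Si2-H2 measuring 1.49 Å at the reactant end of the path. The finished bonds in the product are C4-Si2 measuring 1.92 Å at the product end of the path and C4-H2 measuring 1.10 Å.

Distances alone leave open how much of each bond is made or lost, and bond orders address that. Charges are IAO charges and bond orders are Wiberg bond orders in the IAO basis, at B3LYP-D3(BJ)/def2-SVP. The saddle point has C4-Si2 with a bond order of 0.44 at the transition state, C4-H2 with a bond order of 0.29 and Si2-H2 with a bond order of 0.63. C4-Si2 has covered 50% of the way to its product bond order, and C4-H2 has covered 31% of the way to its product bond order. For the breaking bond, Si2-H2 has covered 35% of the way to its product bond order. At the transition state, C4-Si2 is further along than C4-H2, and at the transition state, Si2-H2 and C4-H2 are about equally far along.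

Where does this point lie between the two ends of the step? The transition state is early, and the three forming and breaking bonds have made 38% of their change in bond order on average at the transition state.

Does C4 meet Si2 and H2 in one move, or does an intermediate stand between? Along the path the bonds change in one stage. The saddle point has a synchronicity of 0.86 at the transition state.

Which partner gives electrons on the way up? Partner B has given up 0.09 e of charge at the transition state, and partner A has taken up 0.09 e of charge at the transition state. On the silicon itself, the calculation goes from Si2 with a charge of 0.63 e at the reactant end of the path to Si2 with a charge of 0.71 e at the transition state.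

Now the energy: how high is the climb, and where does the step end? What follows is electronic energy at ωB97M-V/def2-TZVP on geometries from B3LYP-D3(BJ)/def2-SVP in the gas phase, with each barrier counted from the separated molecules, wherever nothing else is named. The calculation gives a barrier that comes to 4.0 kcal/mol above the separated molecules, in electronic energy at ωB97M-V/def2-TZVP//B3LYP-D3(BJ)/def2-SVP in the gas phase. The step ends with a -68.8 kcal/mol reaction energy between the separate, relaxed molecules of the two sides, in electronic energy at ωB97M-V/def2-TZVP//B3LYP-D3(BJ)/def2-SVP in the gas phase.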